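Look at what is drawn: `Br[c:7]1o[cH:5][cH:3][cH:9]1` and `FC(F)C[CH:8]=[O:4]`. In the ring, bromine sits on C7, right beside the ring oxygen. C5 stands on the other side of that oxygen and carries a hydrogen. C9 is the neighbour of C7, C3 the neighbour of C5, and C3 and C9 are bonded to each other. In the aldehyde, C8 is the carbonyl carbon, double-bonded to O4, and it carries a hydrogen and the difluoroethyl group.

What can you connect? The two ring ends are C7 and C5, and the two ends of the carbonyl group are C8 and O4, which leaves two pairings. In the ortho pairing, C7-C8 forms and C5-O4 forms, here in its endo form: `Br[c:7]1o[cH:5][cH:3][cH:9]1.FC(F)C[CH:8]=[O:4]>>FC(F)C[C@@H:8]1[C@@:7]2(Br)O[C@H:5]([CH:3]=[CH:9]2)[O:4]1`. In the meta pairing, C5-C8 forms and C7-O4 forms, again in its endo form: `Br[c:7]1o[cH:5][cH:3][cH:9]1.FC(F)C[CH:8]=[O:4]>>FC(F)C[C@H:8]1[C@@H:5]2O[C@@:7](Br)([CH:9]=[CH:3]2)[O:4]1`. Each pairing also has an exo form, and that makes four paths. In all of them, C7-C9, C3-C5 and C8-O4 each drops to a single bond, and C3-C9 rises to a double bond. Read the products: in the ortho ones, C7 bears bromine, the ring oxygen and C8, while in the meta ones it bears bromine and two oxygens.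

Which path should have the lowest barrier? The forecaster reasoned that C8 would be the electrophilic end of the carbonyl group and would seek the most nucleophilic ring carbon. It thought that the bromine would feed electron density onto C5 and leave C7 electron-poor. The forecaster argued that the meta paths would pair the best donor with the best acceptor. It expected that both ortho paths would lie above both meta paths. The forecaster judged that the difluoroethyl group would bring the endo paths nothing but compression against C3 and C9. It expected that exo would lie below endo within each pairing, and that the endo ortho path would be the highest of the four.

What follows is electronic energy at ωB97M-V/def2-TZVP on geometries from B3LYP-D3(BJ)/def2-SVP in the gas phase, with each barrier counted from the separated molecules, wherever nothing else is named. For the four barriers, the blind forecast that the barriers would rise in the order the exo meta path, the endo meta path, the exo ortho path and the endo ortho path does not hold: in rising order of the barrier in electronic energy above the separated molecules at ωB97M-V/def2-TZVP//B3LYP-D3(BJ)/def2-SVP in the gas phase: the exo meta path, 22.5 kcal/mol, and the exo ortho path, 22.6 kcal/mol, and the endo ortho path, 22.7 kcal/mol, about the same; the endo meta path, 24.0 kcal/mol.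

Now walk to the saddle points. At each transition state the reacting atoms form a ring of six atoms. Bond orders are Wiberg bond orders in the IAO basis, at B3LYP-D3(BJ)/def2-SVP. The transition state is central in all four paths.

Take the endo ortho path. It shows C7-C8 at 1.87 Å and C5-O4 at 2.01 Å at the transition state of the endo ortho path. C7-C8 has made 62% of its change in bond order, and C5-O4 has made 40% of its change in bond order.

What of the exo ortho path? Its saddle point has C7-C8 at 1.93 Å and C5-O4 at 2.00 Å at the transition state of the exo ortho path. C7-C8 has made 58% of its change in bond order, and C5-O4 has made 40% of its change in bond order.

Cross now to the meta pairing. The optimised structure of the endo meta path has C5-C8 at 1.82 Å and C7-O4 at 2.05 Å at the transition state of the endo meta path. C5-C8 has made 67% of its change in bond order, and C7-O4 has made 36% of its change in bond order.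

On the exo meta path you find C5-C8 at 1.85 Å and C7-O4 at 2.07 Å at the transition state of the exo meta path. C5-C8 has made 64% of its change in bond order, and C7-O4 has made 35% of its change in bond order.

Now set the paths side by side. How close do the two exo paths come? The barrier in electronic energy above the separated molecules at ωB97M-V/def2-TZVP//B3LYP-D3(BJ)/def2-SVP in the gas phase of the exo meta path and that of the exo ortho path lie 0.1 kcal/mol apart, which counts as about the same. The exo meta path and the exo ortho path lie too close to name a winner.

And the two endo paths, each set against the exo meta path? The barrier in electronic energy above the separated molecules at ωB97M-V/def2-TZVP//B3LYP-D3(BJ)/def2-SVP in the gas phase of the exo meta path and that of the endo ortho path lie 0.2 kcal/mol apart, which counts as about the same. The barrier in electronic energy above the separated molecules at ωB97M-V/def2-TZVP//B3LYP-D3(BJ)/def2-SVP in the gas phase of the exo meta path lies 1.5 kcal/mol below that of the endo meta path. Across the series you have a range of 1.5 kcal/mol between the lowest and the highest value of the barrier in electronic energy above the separated molecules at ωB97M-V/def2-TZVP//B3LYP-D3(BJ)/def2-SVP in the gas phase in the series.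

How do the two forming bonds compare within a path? At the transition state of the endo ortho path, C7-C8 is further along than C5-O4. On the meta side, at the transition state of the endo meta path, C7-O4 is less advanced than C5-C8, and at the transition state of the exo meta path, C5-C8 is further along than C7-O4.

What about the products themselves? The endo ortho path comes to a reaction energy of -2.9 kcal/mol in electronic energy between the separate, relaxed molecules of the two sides at ωB97M-V/def2-TZVP//B3LYP-D3(BJ)/def2-SVP in the gas phase on the endo ortho path. Its exo partner comes to a reaction energy of -3.3 kcal/mol in electronic energy between the separate, relaxed molecules of the two sides at ωB97M-V/def2-TZVP//B3LYP-D3(BJ)/def2-SVP in the gas phase on the exo ortho path. For the endo meta path you read a reaction energy of -2.1 kcal/mol in electronic energy between the separate, relaxed molecules of the two sides at ωB97M-V/def2-TZVP//B3LYP-D3(BJ)/def2-SVP in the gas phase on the endo meta path. Finally, the exo meta path has a reaction energy of -2.4 kcal/mol in electronic energy between the separate, relaxed molecules of the two sides at ωB97M-V/def2-TZVP//B3LYP-D3(BJ)/def2-SVP in the gas phase on the exo meta path.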